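Start with the drawing, and with what sits on and next to the reacting atoms: `N[C:3]1=[CH:4]C[C:9](=O)[N:2]1N>>N/[C:3]([C@H:4]1C[C:9]1=O)=[N:2]\N`. Its class: steps of two public data sets, computed anew, in which bonds between the same elements form, break and change their order in the same pattern.

The reactant is a five-membered ring of four carbons and one nitrogen, a cyclic amide. N2 is the ring nitrogen: it is bonded to C9 and to C3, and it carries an amino group outside the ring, which gives the molecule a nitrogen-nitrogen bond. C9 is the carbonyl carbon of the amide, with its oxygen, with N2 and with the ring methylene carbon as neighbours. C3 carries the second amino group and is joined to C4 by a double bond. C4 is an alkene carbon with one hydrogen, and its remaining neighbour is that same ring methylene carbon. C3 and C9 therefore both stand on N2, and one methylene carbon lies between C4 and C9.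

Four bonds change in this one step. C9-C4 forms, a new bond between the carbonyl carbon and the alkene carbon. N2-C9 breaks, which opens the amide. N2-C3 rises to a double bond, and C3-C4 drops to a single bond. At the saddle point the reacting atoms form a ring of four atoms. Both amino groups, the carbonyl oxygen and the methylene carbon keep the bonds they have.

The product is a cyclopropanone: C4, C9 and the methylene carbon make up a new three-membered ring, with the carbonyl still at C9. C4 is now a stereocentre as drawn, and its substituent outside the ring is C3, which bears its amino group and a double bond to N2, itself still carrying its amino group.

Both barriers are electronic energies in the gas phase, counted from the minimum at the reactant end of the path, on geometries from B3LYP-D3(BJ)/def2-SVP. This step's barrier is 62.9 kcal/mol at B3LYP/def2-SVP and 63.3 kcal/mol at B3LYP-D3(BJ)/def2-SVP: it moves by +0.4 kcal/mol. That move has a median of -0.1 kcal/mol in its class (196 steps computed alike) and runs from -1.3 kcal/mol to +0.7 kcal/mol in eight of ten: this step lies inside that span. Between B3LYP/def2-SVP and B3LYP-D3(BJ)/def2-SVP the class's median move is small, -0.1 kcal/mol: on a next step of this class computed alike it is the allowance that counts: 1.2 kcal/mol around the barrier at B3LYP/def2-SVP with the median added, as in eight of ten or more of these steps. For this step too the sum came within the allowance: 62.8 kcal/mol, 0.5 kcal/mol from its barrier at B3LYP-D3(BJ)/def2-SVP; taken as it is, the barrier at B3LYP/def2-SVP misses that at B3LYP-D3(BJ)/def2-SVP by 0.4 kcal/mol; this step is one of the 196 steps counted.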